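`Clc1ccccc1[C:4]#[N+:2][O-:7].COC(=O)[C:6]#[C:5]C(F)(F)F`

Two bonds have to be made in this cycloaddition, C4-C6 and O7-C5, and none is broken outright. The first partner, `Clc1ccccc1[C:4]#[N+:2][O-:7]`, carries the chain C4, N2, O7, with a formal positive charge on N2 and a formal negative charge on O7; C4 bears the chlorophenyl ring. The second partner, `COC(=O)[C:6]#[C:5]C(F)(F)F`, is an alkyne in which C6 bears the methyl ester group and C5 the trifluoromethyl group. In the product, `COC(=O)[c:6]1[c:4](-c2ccccc2Cl)[n:2][o:7][c:5]1C(F)(F)F`, C4 is joined to C6 and O7 to C5, so a five-membered ring closes that contains C4, N2, O7, C5 and C6. As drawn, the triple bond C4-N2 drops to a double bond and the triple bond C6-C5 drops to a double bond as well. At the transition state the reacting atoms form a ring of five atoms.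

Three questions remain open once the structures have been read. Where on the path does the transition state lie? How far have the two new bonds come there, each set against the other? How high is the barrier? A word on conventions comes in advance of any answer: bond orders are Wiberg bond orders in the IAO basis, and what follows is electronic energy at B3LYP-D3(BJ)/def2-SVP in the gas phase wherever nothing else is named, with each barrier counted from the complex of the two partners.

On the overall form of the profile, the path runs in one stage. As for the position of the saddle point, the transition state lies at 30% of the stretch of the path in which the bonds change, and judged by how far the bond changes have come, the transition state is early. The matter of the two new bonds is settled at the same place: O7-C5 and C4-C6 are about equally far along at the transition state. The climb to this point comes out as a barrier of 13.2 kcal/mol in electronic energy above the complex of the two partners at B3LYP-D3(BJ)/def2-SVP in the gas phase. A single-point evaluation on the same geometries returns a barrier of 14.0 kcal/mol in electronic energy above the complex of the two partners at ωB97M-V/def2-TZVP//B3LYP-D3(BJ)/def2-SVP in the gas phase.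

Beyond the saddle point, the things to look at are the two contacts that close the ring, their lengths and their bond orders, and the energy that goes with them. The calculation finds that at 48% of the stretch of the path in which the bonds change the electronic energy at B3LYP-D3(BJ)/def2-SVP in the gas phase is 8.3 kcal/mol above the complex of the two partners, with C4-C6 at 2.04 Å (bond order 0.49), O7-C5 at 1.96 Å (0.48). The midpoints of the two bond changes can be located as well: C4-C6 reaches half of its change at 55% of the stretch of the path in which the bonds change, and O7-C5 reaches half of its change at 57% of that stretch.

What is left to inspect is the product end of the path, where the ring atoms take up the connectivity drawn for the product. The question there is what lengths and bond orders the two new bonds have, and where the energy stands relative to the complex. In the computed profile, at 97% of the stretch of the path in which the bonds change the electronic energy at B3LYP-D3(BJ)/def2-SVP in the gas phase is 48.8 kcal/mol below the complex of the two partners, with C4-C6 at 1.50 Å (bond order 1.14), O7-C5 at 1.43 Å (1.07).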